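`[H]/[N:2]=[CH:4]/[CH:5](C)[CH2:1][NH:7]C`

Look at what sits on the atoms that react. You have a methyl group on C5, which also bears one hydrogen, and a second methyl group on N7, which also bears H7. C1 is a methylene carbon, C4 bears one hydrogen, and N2 bears one hydrogen of its own. Written out with its labels, the step is `[H]/[N:2]=[CH:4]/[CH:5](C)[CH2:1][NH:7]C>>C[N:7]=[CH2:1].C/[CH:5]=[CH:4]\[NH2:2]`. The class of this step gathers steps that start from one molecule, drawn from a public data set and recomputed alike, in each of which, as here, a hydrogen-nitrogen bond forms, a carbon-carbon bond breaks, a hydrogen-nitrogen bond breaks, a carbon-carbon single bond becomes a double bond, a carbon-nitrogen single bond becomes a double bond and a carbon-nitrogen double bond becomes a single bond. The sorting looks at the changing bonds and at which of them share an atom, at nothing beyond in the molecule; the members hold up to 10 non-hydrogen atoms.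

What is the reactant, then? It is one open-chain molecule, `[H]/[N:2]=[CH:4]/[CH:5](C)[CH2:1][NH:7]C`, with an imine at one end, where N2 is double-bonded to C4, and a secondary amine at the other end, at N7. Between these two ends lie C5 and C1: C5 is joined to C4 and C1, and C1 is joined to N7.

Which bonds change? N7-H7 breaks and N2-H7 forms, so H7 passes from N7 to N2. C1-C5 breaks, and the chain parts in two. C1-N7 rises to a double bond, C4-C5 rises to a double bond, and N2-C4 drops to a single bond. What comes out? You get two molecules: `[CH2:1]=[N:7]C`, an imine with no hydrogen left on N7, and `C/[CH:5]=[CH:4]\[NH2:2]`, an enamine with two hydrogens on N2.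

The geometries come from B3LYP-D3(BJ)/def2-SVP; the barriers, electronic energies in the gas phase, count from the minimum at the reactant end of the path. This step's barrier is 37.0 kcal/mol at B3LYP/def2-SVP and 36.0 kcal/mol at B3LYP-D3(BJ)/def2-SVP: it moves by -1.0 kcal/mol. That move has a median of -0.7 kcal/mol in its class (46 steps computed alike) and runs from -1.4 kcal/mol to -0.2 kcal/mol in eight of ten: this step lies inside that span. For a next step of this class computed alike, add the class's median to its barrier at B3LYP/def2-SVP and allow 0.7 kcal/mol either way for the barrier at B3LYP-D3(BJ)/def2-SVP: it held in eight of ten or more of these steps. If nothing is added, this step's barrier at B3LYP/def2-SVP is 1.0 kcal/mol off the one at B3LYP-D3(BJ)/def2-SVP; with the median added the sum reads 36.3 kcal/mol and misses by 0.3 kcal/mol: within the allowance. This step is one of the 46 steps counted.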